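Can one saddle point really have several barriers, and which of them do I quote?

Let us start from the bonds that have to change in `C[N+:5](=[CH2:2])[B-:4](F)(F)[CH2:6]/[CH:8]=[CH:1]/C>>C[N:5]([CH2:2][C@@H:1](C)[CH:8]=[CH2:6])[B:4](F)F`: C1-C2 forms and C6-B4 breaks. As drawn, from left to right, this step is a transfer of the allyl group from boron to the imine carbon within the adduct of an allylborane with an imine, over a ring of six, giving an aminoborane. Now read the drawing atom by atom. In the reactant, C2 is a methylene carbon joined to N5 by a double bond. N5 also bears a methyl group, and B4 bears two fluorines and the chain that begins at C6. That chain runs from C6 to C8, then by a double bond to C1, which carries a methyl group. N5 has a positive formal charge and B4 a negative one. In the product both charges are gone. N5-C2 drops to a single bond, C1-C8 drops to a single bond, and C8-C6 rises to a double bond. C1 has become a stereocentre. At the transition state the reacting atoms form a ring of six atoms, in a chair.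

What is open? How high does the saddle point lie above the reactant? How far does that height move from one kind of energy to the next? Where does the path end, relative to its start?

Each answer needs an agreed footing: unless something else is named, an energy here is an electronic energy at ωB97M-V/def2-TZVP on geometries from B3LYP-D3(BJ)/def2-SVP in the gas phase and a barrier is counted from the reactant at its lowest located minimum. On that footing the step has a barrier that comes to 8.5 kcal/mol above the reactant at its lowest located minimum, in electronic energy at ωB97M-V/def2-TZVP//B3LYP-D3(BJ)/def2-SVP in the gas phase. This is the starting number, and we now walk from one kind of energy to the next.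

Take in the zero-point energy, and the calculation gives a barrier that comes to 8.8 kcal/mol above the reactant at its lowest located minimum, in electronic energy with zero-point energy at ωB97M-V/def2-TZVP//B3LYP-D3(BJ)/def2-SVP in the gas phase. Go on to enthalpy, and the step shows a barrier that comes to 8.1 kcal/mol above the reactant at its lowest located minimum, in enthalpy at ωB97M-V/def2-TZVP//B3LYP-D3(BJ)/def2-SVP in the gas phase.

The free energy of activation is the difference in Gibbs free energy between the transition state and the reactant. With every mode treated as harmonic, the step comes out with a barrier that comes to 10.2 kcal/mol above the reactant at its lowest located minimum, in free energy (harmonic, 1 atm) at ωB97M-V/def2-TZVP//B3LYP-D3(BJ)/def2-SVP in the gas phase. Low modes can be handled another way. With the low modes after Grimme, the saddle point carries a barrier that comes to 9.8 kcal/mol above the reactant at its lowest located minimum, in free energy (low modes after Grimme, 1 atm) at ωB97M-V/def2-TZVP//B3LYP-D3(BJ)/def2-SVP in the gas phase.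

The standard state is the last thing to vary here. Move the standard state, and the harmonic treatment gives a barrier that comes to 10.2 kcal/mol above the reactant at its lowest located minimum, in free energy (harmonic, 1 M) at ωB97M-V/def2-TZVP//B3LYP-D3(BJ)/def2-SVP in the gas phase. Keep that standard state, and the low modes after Grimme give a barrier that comes to 9.8 kcal/mol above the reactant at its lowest located minimum, in free energy (low modes after Grimme, 1 M) at ωB97M-V/def2-TZVP//B3LYP-D3(BJ)/def2-SVP in the gas phase.

Each of these numbers belongs to one and the same saddle point, and each is correct for its own kind of energy.

What remains is where the step leads, the aminoborane at the end of the path. The step has a reaction energy of -24.2 kcal/mol between the minima at the two ends of the path, in electronic energy at ωB97M-V/def2-TZVP//B3LYP-D3(BJ)/def2-SVP in the gas phase. The path also has a reaction energy of -22.2 kcal/mol between the minima at the two ends of the path, in electronic energy at B3LYP-D3(BJ)/def2-SVP in the gas phase.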